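`[H]/N=[C:7](\C)[C@H:9](C)[C:4](N)=[O:1]`

Four atoms, C7, C9, C4 and O1, make up the ring at the saddle point in which the bonds change, in the step `[H]/N=[C:7](\C)[C@H:9](C)[C:4](N)=[O:1]>>[H]/N=[C:7](\C)[O:1]/[C:4](N)=[CH:9]/C`. The class of this step gathers steps that start from one molecule, drawn from two public data sets and recomputed at one level, in each of which, as here, a carbon-oxygen bond forms, a carbon-carbon bond breaks, a carbon-carbon single bond becomes a double bond and a carbon-oxygen double bond becomes a single bond. Of a structure only the changing bonds, and which of them have an atom in common, decide on membership; 10 non-hydrogen atoms is the largest member's size. The reactant is a primary amide with an imine carbon attached to its alpha carbon. C4 is the amide carbon: it carries the amino group and is double-bonded to O1. C9, the alpha carbon, is a stereocentre as drawn; it carries one hydrogen and a methyl group and links C4 to C7. C7 is the imine carbon: it carries a methyl group and is double-bonded to a nitrogen that bears one hydrogen. O1 and C7 share no bond in the reactant; they are the two ends of the chain O1, C4, C9, C7. C7-O1 forms and C9-C7 breaks. C9-C4 rises to a double bond and C4-O1 drops to a single bond. In the product, O1 bridges C4 and C7, and C7 bears O1 in place of C9. C4 now bears the amino group and O1, and C9 is an alkene carbon with its hydrogen and methyl group. Both barriers count from the minimum at the reactant end of the path, at B3LYP-D3(BJ)/def2-SVP in the gas phase, with geometries and harmonic frequencies of that level; in this class one molecule passes through the saddle point. To the electronic barrier is added the change in zero-point energy, the energy that a molecule's vibrations keep even at absolute zero. This step's barrier goes from 76.2 kcal/mol in electronic energy to 72.6 kcal/mol with zero-point energy: by -3.6 kcal/mol. 244 steps counted for the class: a median correction of -2.4 kcal/mol, four in five between -3.3 kcal/mol and -1.3 kcal/mol; this step's correction lies under that range. For a further step of the class: its electronic barrier less 2.4 kcal/mol, margin 1.1 kcal/mol: enough in at least four of five counted steps. Here: 73.8 kcal/mol with the median correction, 72.6 kcal/mol by the calculation: 1.2 kcal/mol apart, outside the margin.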